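`[Rh+2:1]<-1<-2<-3<-4(<-[n:6]5c(-c6occ[cH:5]6)cc(nc5Nc5ccccc5)C)(<-[cH]5[cH]1[cH-]2[cH]3[cH]54)[O:3]C(=[O:4])C>>[Rh+2:1]1<-2<-3<-4<-5(<-[O:3]=C([OH:4])C)(<-[n:6]6c(nc(cc6-c6occ[c:5]16)C)Nc1ccccc1)<-[cH]1[cH]5[cH-]4[cH]2[cH]13`

Begin at the phenyl ring at the far end of the ligand. It sits on an amine nitrogen that still carries its own hydrogen, and that nitrogen leads to the carbon between the ring nitrogens of a pyrimidine. Moving around this ring, one flank bears a methyl group on the carbon beside the outer ring nitrogen, and the other flank bears a furan, attached through the furan carbon beside its oxygen. The neighbouring furan carbon is C5, which holds H5. The pyrimidine nitrogen beside the furan is N6, the atom through which the ligand reaches the metal. At the start Rh1 bears cyclopentadienyl and acetate. The coordinates and energies are those of the neural network potential OrbMol v2. The acetate reaches the metal through O3, and O4 is the terminal oxygen of the same group, facing outward from Rh1. The step is a carbon-hydrogen cleavage at rhodium in which a bound carboxylate takes the hydrogen. In the drawing Rh1-C5 and H5-O4 form while C5-H5 breaks. The end drawing therefore shows a new ring through Rh1, N6 and C5, with acetic acid still held on the metal through O3, now by the oxygen of its carbonyl group, and with the former H5 on O4.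

Where does C5 lie at the start? It is not drawn, but at the start C5 is in contact with Rh1. How does that contact develop along the path? Rh1-C5 moves from 2.45 Å through 2.17 Å at the transition state to 2.02 Å. How far has the hydrogen gone at the transition state? In the reactant form C5-H5 is 1.08 Å, at the transition state 1.32 Å. H5-O4 is 1.32 Å at the transition state and 0.98 Å in the product form. Do carbon, hydrogen and oxygen line up during the transfer? At the transition state the angle C5-H5-O4 comes to 171°. What angle does the new ring hold at the metal? At the transition state the angle N6-Rh1-C5 is 78°, in the product form 79°. The angle O3-Rh1-C5 is 99° at the saddle. What happens to the atoms that stay on the metal throughout? At the saddle point Rh1-N6 comes to 2.10 Å; it is 2.09 Å in the reactant form and 2.12 Å in the product form. Rh1-O3 reads 2.08 Å in the transition state, against 2.04 Å in the reactant form and 2.14 Å in the product form.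

What does the passage cost? OrbMol v2 aims to copy ωB97M-V/def2-TZVPD; a small network trained at that level on like steps corrected its electronic energies. The system holds a single positive charge overall, and no counterion was included. Gas-phase electronic energy is meant, measured from the first minimum. The step requires a climb of 8.5 kcal/mol to the saddle point. The path was traced from one starting conformer. The barrier counts from the form with one free carboxylate arm, not from the chelate. The second minimum sits 8.2 kcal/mol below the first, leaving a return barrier of 16.7 kcal/mol. The electronic energies hold no zero-point energy, and a hydrogen moves in this step. The other steps of the cycle were not calculated.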